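`Br[C:2]#[N+:5][O-:7].COC(=O)[C:1](CO)=[CH2:3]`

Two bonds have to be made: C2-C3 forms and O7-C1 forms. No bond of the drawn structures is broken outright. C2-N5 drops to a double bond, and C3-C1 drops to a single bond.

Which molecules bring these atoms? The first is `Br[C:2]#[N+:5][O-:7]`, in which C2 carries the bromine, N5 the formal positive charge and O7 the formal negative charge. The second is `COC(=O)[C:1](CO)=[CH2:3]`, an alkene whose C3 is a methylene end and whose C1 bears both the methyl ester group and the hydroxymethyl group. C2 is joined to C3 and O7 to C1, so a ring closes, and the product is `COC(=O)[C@:1]1(CO)[O:7][N:5]=[C:2](Br)[CH2:3]1`. As drawn, that ring has five members, and C1 is now a stereocentre bonded to oxygen.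

What does the saddle point look like? In the optimised structure the reacting atoms form a ring of five atoms, and the ester carbonyl group is s-trans to the reacting C3-C1 double bond. The saddle point and the minima on both sides were optimised at B3LYP-D3(BJ)/def2-SVP in the gas phase; every other level named below is a single point on those geometries.

How high is the barrier at the geometry's own level? One convention comes before any energy: what follows is electronic energy at B3LYP-D3(BJ)/def2-SVP in the gas phase wherever nothing else is named, with each barrier counted from the separated molecules. For this ring closure the calculation finds a 2.3 kcal/mol barrier in electronic energy above the separated molecules at B3LYP-D3(BJ)/def2-SVP in the gas phase. Across the step it gives a -50.6 kcal/mol reaction energy in electronic energy between the separate, relaxed molecules of the two sides at B3LYP-D3(BJ)/def2-SVP in the gas phase.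

What comes out with the other split-valence basis set? The single points yield a 7.2 kcal/mol barrier in electronic energy above the separated molecules at B3LYP/6-31G(d)//B3LYP-D3(BJ)/def2-SVP in the gas phase. As for the shift, going from B3LYP-D3(BJ)/def2-SVP to B3LYP/6-31G(d)//B3LYP-D3(BJ)/def2-SVP, in electronic energy in the gas phase, raises the barrier, counted from the separated molecules, by 4.9 kcal/mol.

What does the triple-zeta basis set give with the exchange-correlation part unchanged? The answer is a 4.8 kcal/mol barrier in electronic energy above the separated molecules at B3LYP-D3(BJ)/def2-TZVP//B3LYP-D3(BJ)/def2-SVP in the gas phase. Here going from B3LYP-D3(BJ)/def2-SVP to B3LYP-D3(BJ)/def2-TZVP//B3LYP-D3(BJ)/def2-SVP, in electronic energy in the gas phase, raises the barrier, counted from the separated molecules, by 2.5 kcal/mol.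

How does the number look at the next pair of levels? On the same geometries one obtains a 3.1 kcal/mol barrier in electronic energy above the separated molecules at PBE0-D3(BJ)/def2-SVP//B3LYP-D3(BJ)/def2-SVP in the gas phase. Against the starting point, going from B3LYP-D3(BJ)/def2-SVP to PBE0-D3(BJ)/def2-SVP//B3LYP-D3(BJ)/def2-SVP, in electronic energy in the gas phase, moves the barrier, counted from the separated molecules, by 0.8 kcal/mol, which counts as about the same. With the triple-zeta basis set the result is a 5.1 kcal/mol barrier in electronic energy above the separated molecules at PBE0-D3(BJ)/def2-TZVP//B3LYP-D3(BJ)/def2-SVP in the gas phase. In this case going from B3LYP-D3(BJ)/def2-SVP to PBE0-D3(BJ)/def2-TZVP//B3LYP-D3(BJ)/def2-SVP, in electronic energy in the gas phase, raises the barrier, counted from the separated molecules, by 2.8 kcal/mol.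

One level remains. What does it assign to the same saddle point? The single points put it at a 7.6 kcal/mol barrier in electronic energy above the separated molecules at ωB97M-V/def2-TZVP//B3LYP-D3(BJ)/def2-SVP in the gas phase. Across the step they give a -57.9 kcal/mol reaction energy in electronic energy between the separate, relaxed molecules of the two sides at ωB97M-V/def2-TZVP//B3LYP-D3(BJ)/def2-SVP in the gas phase. Finally, going from B3LYP-D3(BJ)/def2-SVP to ωB97M-V/def2-TZVP//B3LYP-D3(BJ)/def2-SVP, in electronic energy in the gas phase, raises the barrier, counted from the separated molecules, by 5.2 kcal/mol.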